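Let us put the step on the board and take it slowly: `C1C[N+:5]([O-:9])=[CH:8]C1.CCCC[C:1]#[CH:3]>>CCCC[C:1]1=[CH:3][C@H:8]2CCC[N:5]2[O:9]1`. On seeing these structures the forecaster mistook C8 for the nucleophilic end of the dipole, which in a nitrone is the oxygen, and so reasoned that the contact of C8 with C3 should be the dominant orbital interaction. As drawn, from left to right, this step is a 1,3-dipolar cycloaddition of a nitrone to an alkyne. Partner A is `[O-:9][N+:5]1=[CH:8]CCC1`, which bears N5, C8 and O9, and partner B is `[CH:3]#[C:1]CCCC`, which bears C1 and C3.

Reading the drawing, we see a five-membered ring in partner A, with C8 double-bonded to N5, a positive charge on N5 and a negative charge on O9. In partner B the triple bond joins C1, which carries the butyl chain, to C3, which carries a hydrogen. C8-C3 and O9-C1 are the two bonds that form, C8-N5 drops to a single bond, and C3-C1 drops to a double bond. The product has a new five-membered ring, fused to the old one through N5 and C8. The butyl chain ends up on the ring carbon next to O9, and C3 keeps its hydrogen.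

The forecaster inferred that C8-C3 would be the shorter of the two forming bonds at the transition state. It reasoned that O9-C1 would stay longer because C1 would be the less electrophilic carbon of the two, a premise that is probably mistaken, since the alkyl-bearing carbon of a terminal alkyne is usually the more electrophilic one. The forecaster assumed that an unactivated hydrocarbon partner should offer the nitrone no special help. It reasoned that the ring of partner A would lock the nitrone in its reactive geometry and that nothing should push the barrier unusually high. The forecaster argued that the step should be strongly exothermic because two pi bonds would become two sigma bonds and a ring would form. It concluded that the transition state should come early, with both forming bonds still long against their final lengths.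

We have the forecast on the board now, so let us set the calculation beside it, one item at a time. Now to the computed path: the path runs in one stage. How long are the two contacts at the saddle point? For the carbon-carbon contact, the optimised structure has C8-C3 measuring 2.15 Å at the transition state. The forecast of 2.20 Å for C8-C3 proved 0.05 Å too long, which counts as a hit. Across the ring we write down O9-C1 measuring 2.15 Å. The forecast of 2.35 Å for O9-C1 proved 0.20 Å too long. For scale, the closed ring has C8-C3 measuring 1.50 Å at the product end of the path and O9-C1 measuring 1.36 Å.

A word on terms, so that we all mean the same thing: by bond order is meant the Wiberg bond order in the IAO basis, by charge the IAO charge, at B3LYP-D3(BJ)/def2-SVP. The saddle point carries a bond order of 0.36 for C8-C3 at the transition state and a bond order of 0.29 for O9-C1. Among the bonds inherited from the two partners we note a bond order of 1.35 for C8-N5, a bond order of 2.48 for C3-C1 and a bond order of 1.24 for O9-N5. Counted as progress, C8-C3 has made 36% of its change in bond order, and O9-C1 has made 27% of its change in bond order. The two forming bonds have made 31% of their change in bond order on average, with a synchronicity of 0.87 at the transition state. The blind forecast that the transition state would be early holds: this is an early transition state.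

What about charge passing between the partners at that point? Partner A has given up 0.04 e of charge at the transition state, and partner B has taken up 0.04 e of charge at the transition state.

Now we come to energies, and here is how we read them: unless the sentence names something else, read every energy as electronic energy at ωB97M-V/def2-TZVP on geometries from B3LYP-D3(BJ)/def2-SVP in the gas phase and every barrier as measured from the separated molecules. For the whole step we write down a reaction energy of -51.6 kcal/mol in electronic energy between the separate, relaxed molecules of the two sides at ωB97M-V/def2-TZVP//B3LYP-D3(BJ)/def2-SVP in the gas phase. What does it cost to bend each partner into its shape at the saddle point? Partner A comes in with an electronic distortion energy of partner A of 13.3 kcal/mol at B3LYP-D3(BJ)/def2-SVP in the gas phase. Beside it we put an electronic distortion energy of partner B of 10.4 kcal/mol at B3LYP-D3(BJ)/def2-SVP in the gas phase. The contact between the two supplies an electronic interaction energy of -15.3 kcal/mol between the two distorted partners at the transition state at B3LYP-D3(BJ)/def2-SVP in the gas phase.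

That leaves the climb itself, which comes to us as two figures. One is a barrier that comes to 8.3 kcal/mol in electronic energy above the separated molecules at B3LYP-D3(BJ)/def2-SVP in the gas phase. The other is a barrier that comes to 13.0 kcal/mol in electronic energy above the separated molecules at ωB97M-V/def2-TZVP//B3LYP-D3(BJ)/def2-SVP in the gas phase. The blind forecast of 18.0 kcal/mol for the barrier in electronic energy above the separated molecules at ωB97M-V/def2-TZVP//B3LYP-D3(BJ)/def2-SVP in the gas phase proved 5.0 kcal/mol too high.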